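Question: for the step `CC(C)(c1ccoc1)[C:6]#[CH:2].C1CO[BH:5]O1>>CC(C)(c1ccoc1)[C:6](=[CH2:2])[B:5]1OCCO1`, which bonds change, how far has each come at the transition state, and how high is the barrier?

Partner A is `[CH:2]#[C:6]C(C)(C)c1ccoc1`, which bears C2 and C6, and partner B is `[BH:5]1OCCO1`, which bears B5 and H5. The frontier orbitals open the answer: the calculation places the HOMO of partner A at -6.3 eV at B3LYP-D3(BJ)/def2-SVP and the LUMO of partner A at 0.2 eV at B3LYP-D3(BJ)/def2-SVP. Partner B has the HOMO of partner B at -7.8 eV at B3LYP-D3(BJ)/def2-SVP and the LUMO of partner B at 0.8 eV at B3LYP-D3(BJ)/def2-SVP. Which pairing of a filled with an empty orbital has the narrower gap? The gap from the HOMO of partner A to the LUMO of partner B at B3LYP-D3(BJ)/def2-SVP, 7.2 eV, is smaller than the gap from the HOMO of partner B to the LUMO of partner A at B3LYP-D3(BJ)/def2-SVP, 7.9 eV.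

The step drawn here, read from left to right, is a hydroboration of an alkyne by a free monomeric borane, boron and hydrogen adding to one side over four centres.

Now the drawn structures. In partner A, C2 is the terminal alkyne carbon and carries a hydrogen. C6 carries a carbon that bears two methyl groups and the furan ring. Partner B is built on a five-membered ring with two oxygen atoms. B5 lies between those oxygens and carries H5. In the product, B5 is bonded to C6 and the former H5 to C2, so C6-B5 and C2-H5 form and B5-H5 breaks. The triple bond C6-C2 becomes a double bond, and boron ends up on the substituted alkyne carbon. What remains open is how these changes are shared out at the saddle point, and which way charge moves.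

By bond order is meant the Wiberg bond order in the IAO basis, by charge the IAO charge, at B3LYP-D3(BJ)/def2-SVP. Which partner gives up charge on the way to the transition state? In the calculation, partner A has given up 0.22 e of charge at the transition state, and partner B has taken up 0.22 e of charge at the transition state.

The optimised saddle point, with a single imaginary frequency of 659i cm-1, has 1.77 Å for C6-B5 and 1.69 Å for C2-H5 and 1.27 Å for B5-H5 at the transition state. The ends of the path offer B5-H5 measuring 1.20 Å at the reactant end of the path, C6-B5 measuring 1.56 Å at the product end of the path and C2-H5 measuring 1.09 Å. How far has each bond come? Here C6-B5 stands at 53% of its change in bond order at the transition state, C2-H5 stands at 18% of its change in bond order, and B5-H5 stands at 32% of its change in bond order. Which of the two new bonds has come further? At the transition state, C6-B5 is further along than C2-H5, and the bond order of C2-H5 at the transition state, 0.17, is smaller than that of C6-B5, 0.52. What moves in the imaginary mode? Of the stretching of the three forming and breaking bonds in the imaginary mode, C2-H5 makes up 79%.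

Where does the saddle point lie between reactant and product? The three forming and breaking bonds have made 34% of their change in bond order on average at the transition state, and the transition state is early. As for the course of the path, along the path the bonds change in one stage.

Next come the energies, and here the level is ωB97M-V/def2-TZVP//B3LYP-D3(BJ)/def2-SVP in the gas phase, energies are told in enthalpy and a barrier is measured from the separated molecules, save where something else is named. How high is the step? The calculation gives a barrier that comes to 32.9 kcal/mol above the separated molecules, in enthalpy at ωB97M-V/def2-TZVP//B3LYP-D3(BJ)/def2-SVP in the gas phase. What does it cost to bend each partner into shape? The electronic distortion energy of partner A at B3LYP-D3(BJ)/def2-SVP in the gas phase, 9.6 kcal/mol, is smaller than that of partner B, 28.0 kcal/mol. Once bent, the two partners meet with an electronic interaction energy of -8.5 kcal/mol between the two distorted partners at the transition state at B3LYP-D3(BJ)/def2-SVP in the gas phase.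

Where does the step end? The path closes, in the calculation, with a -44.8 kcal/mol reaction energy between the separate, relaxed molecules of the two sides, in enthalpy at ωB97M-V/def2-TZVP//B3LYP-D3(BJ)/def2-SVP in the gas phase.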